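Note to self: start from the drawn partners, the diene `Cl[C:3]([CH:8]=[CH2:6])=[CH2:4]` and the ring enone `O=C1CC[CH:1]=[C:5]1Br`. On the diene the chlorine stands on C3, an internal carbon. C3 is bonded to the terminus C4, and its other neighbour C8 is bonded to the terminus C6. Both termini are methylene ends. On the enone the double bond joins C1 and C5 inside a ring of five atoms. C5 carries the bromine and is bonded directly to the carbonyl carbon. C1 carries a hydrogen and is bonded to a ring methylene.

Two new bonds have to form between the partners, and the ends can pair in two ways. In the para pairing C4-C1 forms and C6-C5 forms. In the meta pairing C6-C1 forms and C4-C5 forms. Either way C8-C3 rises to a double bond, while C6-C8, C3-C4 and C1-C5 each drop to a single bond. Each pairing also comes under two names, endo and exo, and the reacting atoms form a ring of six atoms in all four transition states. The para products are `O=C1CC[C@H]2CC(Cl)=CC[C@@]12Br` for endo and `O=C1CC[C@@H]2CC(Cl)=CC[C@]12Br` for exo. The meta products are `O=C1CC[C@@H]2CC=C(Cl)C[C@]12Br` for endo and `O=C1CC[C@H]2CC=C(Cl)C[C@@]12Br` for exo. Within each pairing the endo and exo products are drawn as mirror images, but the hand is arbitrary, since each path gives both enantiomers.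

What would one guess from the drawings alone? The forecaster reasoned that the carbonyl would pull electron density out of the enone and leave C1 as the electron-poor end. It reasoned that C1 would want the diene terminus with the largest coefficient. The forecaster thought that donation from the chlorine on C3 would enlarge the coefficient on the adjacent terminus C4. The forecaster judged that C4 meeting C1 would be the electronically matched pairing, and that this would be the para arrangement. It also reasoned that the para pairing would send the free terminus C6 onto the bromine-bearing C5. It argued that the meta pairing would force the terminus C4 onto that same centre. Both effects should push the meta paths up. The forecaster expected endo to lie below exo for each pairing. It thought that the endo approach would allow stabilising overlap between the internal diene carbons and the carbonyl carbon. It thought that the exo approach would put the large bromine in a worse spot. The forecaster judged that this gap should be smaller than the regiochemical one. The forecaster expected that the barriers would rise in the order endo para, exo para, endo meta, exo meta.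

Before any energy, the convention: energies are given in electronic energy at ωB97M-V/def2-TZVP//B3LYP-D3(BJ)/def2-SVP in the gas phase, unless something else is named, and a barrier is counted from the separated molecules. Now the four barriers: the blind forecast that the barriers would rise in the order the endo para path, the exo para path, the endo meta path and the exo meta path does not hold: in rising order of the barrier in electronic energy above the separated molecules at ωB97M-V/def2-TZVP//B3LYP-D3(BJ)/def2-SVP in the gas phase: the endo para path, 19.1 kcal/mol, and the endo meta path, 19.8 kcal/mol, about the same; the exo para path, 21.5 kcal/mol; the exo meta path, 22.7 kcal/mol.

Taking the two endo paths side by side, the barrier in electronic energy above the separated molecules at ωB97M-V/def2-TZVP//B3LYP-D3(BJ)/def2-SVP in the gas phase of the endo meta path and that of the endo para path lie 0.7 kcal/mol apart, which counts as about the same. The endo para path and the endo meta path lie too close to name a winner. Setting the exo para path beside the endo para path, the barrier in electronic energy above the separated molecules at ωB97M-V/def2-TZVP//B3LYP-D3(BJ)/def2-SVP in the gas phase of the exo para path lies 2.4 kcal/mol above that of the endo para path. The same comparison for the exo meta path: the barrier in electronic energy above the separated molecules at ωB97M-V/def2-TZVP//B3LYP-D3(BJ)/def2-SVP in the gas phase of the exo meta path lies 3.6 kcal/mol above that of the endo para path. Across all four the calculation has a range of 3.6 kcal/mol between the lowest and the highest value of the barrier in electronic energy above the separated molecules at ωB97M-V/def2-TZVP//B3LYP-D3(BJ)/def2-SVP in the gas phase in the series.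

Next come the saddle points, with a note on terms: the bond orders are of Wiberg's kind, in the IAO basis and the charges are IAO charges, at B3LYP-D3(BJ)/def2-SVP. The transition state is early in all four paths. The endo para structure has C6-C5 at 2.55 Å and C4-C1 at 2.02 Å at the transition state of the endo para path, and C4-C1 is further along than C6-C5 at the transition state of the endo para path. The exo para structure has C6-C5 at 2.50 Å and C4-C1 at 2.06 Å at the transition state of the exo para path, and C4-C1 is further along than C6-C5 at the transition state of the exo para path. Turning to the meta pairing, the endo structure has C6-C1 at 2.05 Å and C4-C5 at 2.46 Å at the transition state of the endo meta path, and at the transition state of the endo meta path, C6-C1 is further along than C4-C5. For the exo meta structure, C6-C1 at the transition state of the exo meta path, 2.11 Å, is shorter than C4-C5, 2.41 Å.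

Now the products. Measured against the separate partners, in rising order of the reaction energy in electronic energy between the separate, relaxed molecules of the two sides at ωB97M-V/def2-TZVP//B3LYP-D3(BJ)/def2-SVP in the gas phase: the endo para path, -45.4 kcal/mol, and the exo para path, -45.4 kcal/mol, and the endo meta path, -45.0 kcal/mol, and the exo meta path, -45.0 kcal/mol, about the same.

The endo para path has a barrier on the endo para path of 11.4 kcal/mol in electronic energy above the separated molecules at B3LYP-D3(BJ)/def2-SVP in the gas phase. The endo meta path has a barrier on the endo meta path of 12.1 kcal/mol in electronic energy above the separated molecules at B3LYP-D3(BJ)/def2-SVP in the gas phase. The exo para path has a barrier on the exo para path of 14.7 kcal/mol in electronic energy above the separated molecules at B3LYP-D3(BJ)/def2-SVP in the gas phase. The exo meta path has a barrier on the exo meta path of 16.0 kcal/mol in electronic energy above the separated molecules at B3LYP-D3(BJ)/def2-SVP in the gas phase.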